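The bonds to be made are named by the labels of `[CH:7]#[N+:3][CH2-:6].C[C:9](C=O)=[CH2:5]>>C[C@:9]1(C=O)[CH2:6][N:3]=[CH:7][CH2:5]1`. C7-C5 forms and C6-C9 forms, and C5-C9 drops to a single bond. No bond is broken outright: every atom of the two reactants is found again in the one product.

What is the left-hand molecule? `[CH:7]#[N+:3][CH2-:6]` is a chain of three heavy atoms. C7 carries one hydrogen and is joined by a triple bond to N3, which bears the formal positive charge. N3 is joined by a single bond to C6, a methylene carbon that bears the formal negative charge.

What is its partner? `[CH2:5]=[C:9](C)C=O` is an aldehyde with a carbon-carbon double bond next to the formyl group. C5 is the terminal methylene carbon of that double bond. C9, at its other end, carries a methyl group and the formyl group.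

What comes out? `C[C@@:9]1(C=O)[CH2:5][CH:7]=[N:3][CH2:6]1` is a five-membered ring made of C9, C6, N3, C7 and C5, and it carries no formal charges. The triple bond of the left-hand molecule stands in this ring as a double bond between nitrogen and carbon. C9 is now a ring carbon with four carbon neighbours, and it is drawn as one definite configuration.

The step drawn here, read from left to right, is a 1,3-dipolar cycloaddition of a nitrile ylide to an alkene.

Which end of the nitrile ylide meets which end of the alkene? C7 is joined to C5, so the carbon with one hydrogen takes the terminal methylene carbon. C6 is joined to C9, so the methylene carbon of the ylide takes the carbon that bears the substituents.

What sits on the reacting atoms? C5 and C6 carry only hydrogens, two each, and C7 carries one. C9 is the one reacting carbon with groups on it: the methyl group and the formyl group, both attached directly. The carbon-oxygen double bond of the formyl group stands unchanged on both sides of the reaction, one atom away from the reacting atoms. N3 carries no substituent beyond its two reacting carbon neighbours.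

What shape has the transition state? In it the carbon-oxygen double bond of the formyl group lies s-trans to the reacting C5-C9 double bond.

Counted from the complex of the two partners, the energies are electronic, at B3LYP-D3(BJ)/def2-SVP in the gas phase; how far a bond has come is measured by the share made of its change in Wiberg bond order from end to end of the path. This step's barrier is 4.5 kcal/mol and its reaction energy -60.6 kcal/mol. The saddle point has C7-C5 at 2.30 Å (bond order 0.29) and C6-C9 at 2.69 Å (bond order 0.14). 21%: so far, on the mean, the two forming bonds have come at the saddle point; over 166 steps of the class, computed alike, the median is 23%, and the middle eight tenths run from 17% to 27%: this step lies inside that span. Of these steps the half with a reaction energy of -61.9 kcal/mol or under has its saddle points at a median of 22%, the other half at 24%: in this class the bonds have come less far at the saddle points of the more downhill steps; this step is of the less downhill half. From class to class: of the 87 classes computed alike, the third whose median reaction energies are the most downhill (-107.9 kcal/mol to -31.5 kcal/mol) has its classes' saddle points at a median of 27%, the middle third 39%, the third at the uphill end (-9.5 kcal/mol to +39.7 kcal/mol) 51%; this step's class, at -61.9 kcal/mol, is of the first third; for related steps textbooks know this direction, the more downhill the earlier the saddle point, as the Hammond postulate. On a next step of this step's class allow for 6 points to either side of the class's median: eight of ten or more of its steps lie within that; less far the more downhill that next step is. For steps of this kind the more reliable ωB97M-V/def2-TZVP puts the reaction energy about 8 kcal/mol lower than B3LYP-D3(BJ)/def2-SVP does, which would make it about -69 kcal/mol for this step. At ωB97M-V/def2-TZVP the median reaction energy for this step's class would be about -70 kcal/mol in place of -61.9 kcal/mol.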